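Notes to self, starting at the reactant end with every bond still as drawn. The two molecules are `[BH3-:9][NH3+:1]` and `C1C[C:5](=[O:3])C1`. In the first, B9 carries a formal negative charge and N1 a formal positive one; B9 holds H9 and N1 holds H1. The second is a four-membered carbon ring with a carbonyl group, C5 double-bonded to O3. The products are `[BH2:9][NH2:1]` and `C1C[CH:5]([OH:3])C1`: the ring carbon C5 now bears the former H9, and O3 bears the former H1.

Bookkeeping from the drawings. B9-H9 breaks and H9-C5 forms, which moves one hydrogen from boron to carbon. H1-N1 breaks and H1-O3 forms, which moves the other hydrogen from nitrogen to oxygen. C5-O3 drops to a single bond. The formal charges on B9 and N1 are gone in the product.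

Questions to carry along the path. Where in the stretch of bond change does the transition state lie? Do the four bonds to hydrogen change in one go or in separate stages? At the saddle point, which transfer has come further, the one from boron or the one from nitrogen? How high is the barrier?

Conventions, so that I can read these notes again: bond orders are Wiberg bond orders in the IAO basis and charges are IAO charges, and barriers are counted from the complex of the two partners; unless something else is named they are given in electronic energy, in the gas phase, at B3LYP-D3(BJ)/def2-SVP.

Start of the stretch. The things to look at are the two contacts between the molecules, H1 to O3 and H9 to C5, set against the two old bonds that still hold these hydrogens. In the calculation, at 2% of the stretch of the path in which the bonds change the electronic energy at B3LYP-D3(BJ)/def2-SVP in the gas phase is 7.7 kcal/mol above the complex of the two partners, with H1-O3 at 1.65 Å (bond order 0.11), H9-C5 at 1.98 Å (0.06), H1-N1 at 1.04 Å (0.79), B9-H9 at 1.22 Å (0.90).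

Next, the saddle point itself and its place on the path. The transition state lies at 29% of the stretch of the path in which the bonds change, and judged by how far the bond changes have come, the transition state is early. The climb comes out as a 14.6 kcal/mol barrier in electronic energy above the complex of the two partners at B3LYP-D3(BJ)/def2-SVP in the gas phase. The single-point energy on the same geometry gives a 17.2 kcal/mol barrier in electronic energy above the complex of the two partners at ωB97M-V/def2-TZVP//B3LYP-D3(BJ)/def2-SVP in the gas phase.

How do the two hydrogen transfers compare there? On the boron-to-carbon side, B9-H9 and H9-C5 are about equally far along at the transition state. On the nitrogen-to-oxygen side, H1-O3 and H1-N1 are about equally far along at the transition state. Across the two sides, at the transition state, B9-H9 is further along than H1-O3, and at the transition state, H1-N1 is less advanced than B9-H9.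

One stage or several? Along the path the bonds change in one stage. For the midpoints of the boron-side pair, B9-H9 is half changed at 31% of the stretch of the path in which the bonds change and H9-C5 is half changed at 31% of that stretch. For the nitrogen-side pair, H1-O3 is half changed at 34% of that stretch and H1-N1 is half changed at 35% of that stretch.

Last stop, the middle of the stretch, beyond the saddle point. What to check is where H9 and H1 now sit: their distances to C5 and O3 on one hand, to B9 and N1 on the other, plus the energy relative to the starting complex. The computed path says that at 50% of the stretch of the path in which the bonds change the electronic energy at B3LYP-D3(BJ)/def2-SVP in the gas phase is 1.2 kcal/mol above the complex of the two partners, with H1-O3 at 0.99 Å (bond order 0.73), H9-C5 at 1.13 Å (0.77), H1-N1 at 1.66 Å (0.15), B9-H9 at 1.60 Å (0.17).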